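In `Cl[C:9](=[CH2:6])[CH:1]=[O:5]` the chlorine sits on C9, which carries the methylene end C6 on one side and the aldehyde carbon C1, with its oxygen O5, on the other. In `C1C[CH:3]=[CH:7]O1` the ring oxygen is bonded to C7, and C3 is the neighbouring alkene carbon of a five-membered ring.

The product `Cl[C:9]1=[CH:1][O:5][C@H:3]2CCO[C@H:7]2[CH2:6]1` tells which bonds must change. C6-C7 forms and O5-C3 forms. C9-C1 rises to a double bond, while C6-C9, C1-O5 and C7-C3 each drop to a single bond. At the transition state the reacting atoms form a ring of six atoms, and its shape is endo.

How high is the saddle point, and in which sense of the word? A convention comes before any number: energies are given in electronic energy at ωB97M-V/def2-TZVP//B3LYP-D3(BJ)/def2-SVP in the gas phase, unless something else is named, and a barrier is counted from the separated molecules. For this step the calculation gives a barrier of 25.0 kcal/mol in electronic energy above the separated molecules at ωB97M-V/def2-TZVP//B3LYP-D3(BJ)/def2-SVP in the gas phase.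

What does the zero-point energy do to it? The result is a barrier of 26.6 kcal/mol in electronic energy with zero-point energy above the separated molecules at ωB97M-V/def2-TZVP//B3LYP-D3(BJ)/def2-SVP in the gas phase.

And the enthalpy? Here the computed value is a barrier of 25.8 kcal/mol in enthalpy above the separated molecules at ωB97M-V/def2-TZVP//B3LYP-D3(BJ)/def2-SVP in the gas phase.

The free energy of activation is the free energy of the transition state minus that of the starting point, with the thermal and entropic terms of both included. With that definition the same saddle point has a barrier of 40.0 kcal/mol in free energy (harmonic, 1 atm) above the separated molecules at ωB97M-V/def2-TZVP//B3LYP-D3(BJ)/def2-SVP in the gas phase.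

How are the low modes treated? With the other treatment one finds a barrier of 40.4 kcal/mol in free energy (low modes after Grimme, 1 atm) above the separated molecules at ωB97M-V/def2-TZVP//B3LYP-D3(BJ)/def2-SVP in the gas phase.

Which standard state is meant? Changing it leads to a barrier of 38.1 kcal/mol in free energy (harmonic, 1 M) above the separated molecules at ωB97M-V/def2-TZVP//B3LYP-D3(BJ)/def2-SVP in the gas phase, and with both changes to a barrier of 38.5 kcal/mol in free energy (low modes after Grimme, 1 M) above the separated molecules at ωB97M-V/def2-TZVP//B3LYP-D3(BJ)/def2-SVP in the gas phase.

What do other levels give on the same geometries? With the saddle point and the minima on both sides kept as optimised at B3LYP-D3(BJ)/def2-SVP, the barrier in electronic energy above the separated molecules in the gas phase comes to 17.3 kcal/mol at B3LYP-D3(BJ)/def2-SVP, 24.8 kcal/mol at B3LYP/6-31G(d), 21.1 kcal/mol at B3LYP-D3(BJ)/def2-TZVP and 25.0 kcal/mol at ωB97M-V/def2-TZVP. As shifts, set against B3LYP-D3(BJ)/def2-SVP, B3LYP/6-31G(d)//B3LYP-D3(BJ)/def2-SVP raises the barrier, counted from the separated molecules, by 7.5 kcal/mol, both in electronic energy in the gas phase. Likewise, set against B3LYP-D3(BJ)/def2-SVP, B3LYP-D3(BJ)/def2-TZVP//B3LYP-D3(BJ)/def2-SVP raises the barrier, counted from the separated molecules, by 3.8 kcal/mol, both in electronic energy in the gas phase.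

What does a surrounding medium change? For toluene, going from the gas phase to a conductor-like polarizable continuum model of toluene at B3LYP-D3(BJ)/def2-SVP, in electronic energy, moves the barrier, counted from the separated molecules, by 0.1 kcal/mol, which counts as about the same, and going from the gas phase to the SMD (solvation model based on density) continuum model of toluene at B3LYP-D3(BJ)/def2-SVP, in electronic energy, moves the barrier, counted from the separated molecules, by 0.0 kcal/mol, which counts as about the same. For acetonitrile, going from the gas phase to a conductor-like polarizable continuum model of acetonitrile at B3LYP-D3(BJ)/def2-SVP, in electronic energy, moves the barrier, counted from the separated molecules, by 0.2 kcal/mol, which counts as about the same, and going from the gas phase to the SMD (solvation model based on density) continuum model of acetonitrile at B3LYP-D3(BJ)/def2-SVP, in electronic energy, moves the barrier, counted from the separated molecules, by 0.6 kcal/mol, which counts as about the same.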